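Two paths, one pair of starting structures: the diene `o1[cH:3][cH:2][cH:6][cH:5]1` and the dienophile `NC(=O)[CH:1]=[CH2:9]`. Reading the labels off: the ring oxygen of the diene is bonded to C3 and C5, and the carbons run around the other side as C3, C2, C6, C5. As drawn, C3-C2 and C6-C5 are the double bonds, with C2-C6 the single bond between them. On the dienophile, C1 carries the carbamoyl group, C9 is the methylene end, and C9-C1 is the double bond.

Written out, the endo path is `o1[cH:3][cH:2][cH:6][cH:5]1.NC(=O)[CH:1]=[CH2:9]>>NC(=O)[C@@H:1]1[C@H:5]2O[C@H:3]([CH:2]=[CH:6]2)[CH2:9]1` and the exo path is `o1[cH:3][cH:2][cH:6][cH:5]1.NC(=O)[CH:1]=[CH2:9]>>NC(=O)[C@@H:1]1[C@@H:5]2O[C@@H:3]([CH:2]=[CH:6]2)[CH2:9]1`. Both drawings make the same connections. C3-C9 forms and C5-C1 forms, in the same step. C2-C6 rises to a double bond, C3-C2 and C6-C5 each drop to a single bond, and C9-C1 drops to a single bond too. Neither path swaps the partners: C3 goes with C9 and C5 with C1 on both.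

Counting around the new ring in either drawn product: C3, C2, C6, C5, C1, C9, six carbons, with the oxygen left as a bridge between C3 and C5. The carbamoyl group stays on C1, the carbon now bonded to C5.

Bond for bond, then, the fork is empty. The paths differ by name and by the products they draw: endo leads to `NC(=O)[C@H:1]1[CH2:9][C@H:3]2[CH:2]=[CH:6][C@@H:5]1O2`, exo to `NC(=O)[C@H:1]1[CH2:9][C@@H:3]2[CH:2]=[CH:6][C@H:5]1O2`. Comparing the labelled product drawings, the handedness marks at C3 and C5 differ and C1 keeps its mark. At the transition state the reacting atoms form a ring of six atoms on both paths. Endo means that the carbamoyl group on the dienophile points towards the diene's two inner carbons; exo means that it points away from them. Both transition states are s-cis: the non-reacting carbonyl group on C1 has its oxygen on the same side of its bond to C1 as the double bond C9-C1.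

Open questions for later me. Where on the path does each saddle point sit? How high is the barrier on each path, and how far apart are the two? Do the saddle points differ in how far the new bonds have come, or in their charges? And how do the two products compare in energy?

Conventions for what comes next: the bond orders are of Wiberg's kind, in the IAO basis and the charges are IAO charges, at B3LYP-D3(BJ)/def2-SVP. On the position of the saddle points, the transition state is central in both paths.

Now the energies, and the ground rule for them: the level is ωB97M-V/def2-TZVP//B3LYP-D3(BJ)/def2-SVP in the gas phase, the energies are given in electronic energy and a barrier is counted from the separated molecules, unless something else is named. Setting the two saddle points side by side, going from the exo path to the endo path lowers the barrier in electronic energy above the separated molecules at ωB97M-V/def2-TZVP//B3LYP-D3(BJ)/def2-SVP in the gas phase by 1.6 kcal/mol, from 19.9 kcal/mol to 18.3 kcal/mol. On the fork itself, the endo path is favoured over the exo path, of the paths computed.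

What do the saddle points themselves add, looked at one quantity at a time? The two paths are about the same in the mean share of their change in bond order that the two forming bonds have made, the charge on C3, the charge on C5, the charge on C9, the charge on C1 and the synchronicity, all at the transition state.

Still open on my list are the products drawn at the top. The endo path has a reaction energy of -13.6 kcal/mol in electronic energy between the separate, relaxed molecules of the two sides at ωB97M-V/def2-TZVP//B3LYP-D3(BJ)/def2-SVP in the gas phase on the endo path. The exo path has a reaction energy of -16.0 kcal/mol in electronic energy between the separate, relaxed molecules of the two sides at ωB97M-V/def2-TZVP//B3LYP-D3(BJ)/def2-SVP in the gas phase on the exo path. Between them, the reaction energy in electronic energy between the separate, relaxed molecules of the two sides at ωB97M-V/def2-TZVP//B3LYP-D3(BJ)/def2-SVP in the gas phase on the exo path, -16.0 kcal/mol, is lower than that on the endo path, -13.6 kcal/mol.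

Last item for these notes: the barriers once more, at the level of the geometries, where the barrier in electronic energy above the separated molecules at B3LYP-D3(BJ)/def2-SVP in the gas phase on the endo path, 15.0 kcal/mol, is lower than that on the exo path, 16.9 kcal/mol.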